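Student: When somebody quotes "the barrier" of this cycloaddition, which number is meant?

Tutor: Begin with the bonds. Between `C=CC[N+:9](=[CH2:6])[O-:3]` and `C[C:7](C=O)=[CH2:1]` two bonds form: C6-C7 is a new bond from the methylene carbon on nitrogen to the alkene carbon that carries the methyl and the aldehyde group, and O3-C1 is a new bond from the oxide oxygen to the methylene end of the alkene. In the drawn structures C6-N9 drops to a single bond and C7-C1 drops to a single bond as well. The reacting atoms form a ring of five atoms at the saddle point, in the exo arrangement, with the aldehyde carbonyl group s-trans to the reacting double bond beside it, and the outcome is `C=CC[N:9]1[CH2:6][C@:7](C)(C=O)[CH2:1][O:3]1`. How high is that one saddle point, and how does the answer depend on the way of counting?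

A convention comes before any energy: the level is ωB97M-V/def2-TZVP//B3LYP-D3(BJ)/def2-SVP in the gas phase and the energies are given in electronic energy, unless something else is named; a barrier is counted from the separated molecules. In that convention the climb comes out as a barrier of 11.9 kcal/mol in electronic energy above the separated molecules at ωB97M-V/def2-TZVP//B3LYP-D3(BJ)/def2-SVP in the gas phase.

Now change the kind of energy, one term at a time. Zero-point energy is the vibrational energy that a molecule keeps even in its lowest vibrational state. With that term included, the calculation finds a barrier of 13.4 kcal/mol in electronic energy with zero-point energy above the separated molecules at ωB97M-V/def2-TZVP//B3LYP-D3(BJ)/def2-SVP in the gas phase. The thermal terms lead on to a barrier of 12.8 kcal/mol in enthalpy above the separated molecules at ωB97M-V/def2-TZVP//B3LYP-D3(BJ)/def2-SVP in the gas phase. What does the step to free energy do? On the side of the geometry's own level, going from electronic energy to free energy (harmonic, 1 atm) at B3LYP-D3(BJ)/def2-SVP in the gas phase raises the barrier, counted from the separated molecules, by 14.6 kcal/mol. The same saddle point then stands at a barrier of 26.5 kcal/mol in free energy (harmonic, 1 atm) above the separated molecules at ωB97M-V/def2-TZVP//B3LYP-D3(BJ)/def2-SVP in the gas phase. With the other standard state it is quoted as a barrier of 24.6 kcal/mol in free energy (harmonic, 1 M) above the separated molecules at ωB97M-V/def2-TZVP//B3LYP-D3(BJ)/def2-SVP in the gas phase.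

Next, keep the geometries and change the level. Side by side, on the geometries optimised at B3LYP-D3(BJ)/def2-SVP, the saddle point's and those of the minima on both sides, the barrier in electronic energy above the separated molecules in the gas phase comes to 7.1 kcal/mol at B3LYP-D3(BJ)/def2-SVP, 10.2 kcal/mol at M06-2X/6-311+G(d,p), 13.8 kcal/mol at ωB97X-D/def2-TZVP and 11.9 kcal/mol at ωB97M-V/def2-TZVP. Counted as shifts, in electronic energy in the gas phase, the change from B3LYP-D3(BJ)/def2-SVP to M06-2X/6-311+G(d,p)//B3LYP-D3(BJ)/def2-SVP raises the barrier, counted from the separated molecules, by 3.2 kcal/mol. Likewise, in electronic energy in the gas phase, the change from B3LYP-D3(BJ)/def2-SVP to ωB97X-D/def2-TZVP//B3LYP-D3(BJ)/def2-SVP raises the barrier, counted from the separated molecules, by 6.8 kcal/mol.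

Then the medium. For acetonitrile in one continuum model, going from the gas phase to a conductor-like polarizable continuum model of acetonitrile at B3LYP-D3(BJ)/def2-SVP, in electronic energy, raises the barrier, counted from the separated molecules, by 1.5 kcal/mol. In the other model of the same solvent, going from the gas phase to the SMD (solvation model based on density) continuum model of acetonitrile at B3LYP-D3(BJ)/def2-SVP, in electronic energy, moves the barrier, counted from the separated molecules, by 0.3 kcal/mol, which counts as about the same. For toluene, going from the gas phase to a conductor-like polarizable continuum model of toluene at B3LYP-D3(BJ)/def2-SVP, in electronic energy, moves the barrier, counted from the separated molecules, by 0.8 kcal/mol, which counts as about the same, and going from the gas phase to the SMD (solvation model based on density) continuum model of toluene at B3LYP-D3(BJ)/def2-SVP, in electronic energy, moves the barrier, counted from the separated molecules, by 0.5 kcal/mol, which counts as about the same.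

One treatment remains, that of the low modes in the free energy. With it, the computed value is a barrier of 26.9 kcal/mol in free energy (low modes after Grimme, 1 atm) above the separated molecules at ωB97M-V/def2-TZVP//B3LYP-D3(BJ)/def2-SVP in the gas phase.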